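How high is the barrier for this step, and how far does the number differ from one level of theory to the next?

Two bonds have to be made in `Br[c:3]1[cH:8][cH:9]o[cH:1]1.Fc1ccc([CH:2]=[O:6])cc1>>Fc1ccc([C@H:2]2[C@@H:1]3O[C@@H:9]([CH:8]=[C:3]3Br)[O:6]2)cc1`: C1-C2 and C9-O6. Let us read the labels with care. C1 and C9 are the two carbons joined to the oxygen of the five-membered ring, and C3 carries the bromine. C2 and O6 are the carbon and oxygen of the carbonyl group, and C2 also carries the fluorinated benzene ring. The double bonds have to shift as well. C2-O6 drops to a single bond. C1-C3 and C8-C9 each drop to a single bond, while C3-C8 rises to a double bond. In the product, the ring oxygen bridges C1 and C9, and the bromine is still on C3.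

The step drawn here, read from left to right, is a hetero-Diels-Alder reaction of a diene with a heterodienophile.

The saddle point and the minima on both sides were optimised at B3LYP-D3(BJ)/def2-SVP. At that saddle point the reacting atoms form a ring of six atoms, and the structure is endo. Every other level here is a single point on those same geometries. Two questions are now open. How high does the saddle point stand? And how far does that number differ from level to level?

Let us settle the convention: unless something else is named, barriers are counted from the separated molecules and given in electronic energy, in the gas phase, at B3LYP-D3(BJ)/def2-SVP. The calculation arrives at a barrier of 23.2 kcal/mol in electronic energy above the separated molecules at B3LYP-D3(BJ)/def2-SVP in the gas phase. Beside it stands a reaction energy of 7.0 kcal/mol in electronic energy between the separate, relaxed molecules of the two sides at B3LYP-D3(BJ)/def2-SVP in the gas phase.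

Now take the levels one at a time, and begin with a change of basis set alone, which brings a barrier of 22.2 kcal/mol in electronic energy above the separated molecules at B3LYP-D3(BJ)/6-31G(d)//B3LYP-D3(BJ)/def2-SVP in the gas phase. The two sides of the step come with a reaction energy of 5.0 kcal/mol in electronic energy between the separate, relaxed molecules of the two sides at B3LYP-D3(BJ)/6-31G(d)//B3LYP-D3(BJ)/def2-SVP in the gas phase. In electronic energy in the gas phase, the change from B3LYP-D3(BJ)/def2-SVP to B3LYP-D3(BJ)/6-31G(d)//B3LYP-D3(BJ)/def2-SVP moves the barrier, counted from the separated molecules, by 1.0 kcal/mol: the two values count as about the same.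

Next, we return to the original basis set and change the functional, and the same structures now yield a barrier of 19.1 kcal/mol in electronic energy above the separated molecules at PBE0-D3(BJ)/def2-SVP//B3LYP-D3(BJ)/def2-SVP in the gas phase. For the two sides there is a reaction energy of -0.8 kcal/mol in electronic energy between the separate, relaxed molecules of the two sides at PBE0-D3(BJ)/def2-SVP//B3LYP-D3(BJ)/def2-SVP in the gas phase. In electronic energy in the gas phase, the change from B3LYP-D3(BJ)/def2-SVP to PBE0-D3(BJ)/def2-SVP//B3LYP-D3(BJ)/def2-SVP lowers the barrier, counted from the separated molecules, by 4.1 kcal/mol.

The last step through the levels changes functional and basis set at once, and on these structures it delivers a barrier of 24.1 kcal/mol in electronic energy above the separated molecules at ωB97M-V/def2-TZVP//B3LYP-D3(BJ)/def2-SVP in the gas phase. Alongside comes a reaction energy of 2.2 kcal/mol in electronic energy between the separate, relaxed molecules of the two sides at ωB97M-V/def2-TZVP//B3LYP-D3(BJ)/def2-SVP in the gas phase. In electronic energy in the gas phase, the change from B3LYP-D3(BJ)/def2-SVP to ωB97M-V/def2-TZVP//B3LYP-D3(BJ)/def2-SVP moves the barrier, counted from the separated molecules, by 0.9 kcal/mol: the two values count as about the same.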